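The exam question: taking the step `Cl[C:5]#[N+:9][O-:7].C[C:2](c1ncco1)=[O:6]>>C[C@:2]1(c2ncco2)[O:7][N:9]=[C:5](Cl)[O:6]1`, follow it along its path from the reactant end to the product end, and state where the transition state lies and how high the barrier is.

Begin with the structures. On the left stands `Cl[C:5]#[N+:9][O-:7]`: C5 carries the chlorine and is drawn with a triple bond to N9, and N9 bears the formal positive charge and a single bond to O7, which bears the formal negative charge. Its partner is `C[C:2](c1ncco1)=[O:6]`: C2 is the carbonyl carbon, double-bonded to O6, and it carries a methyl group and an oxazole ring, attached through the ring carbon that lies between the ring nitrogen and the ring oxygen. Two bonds form: C5-O6 joins the chlorine-bearing carbon to the carbonyl oxygen, and O7-C2 joins the negatively charged oxygen to the carbonyl carbon. O6-C2 drops to a single bond, and C5-N9 is drawn double on the right. The product `C[C@:2]1(c2ncco2)[O:7][N:9]=[C:5](Cl)[O:6]1` has a new ring of five atoms. That ring runs C2, O7, N9, C5, O6 and back to C2, with the chlorine on C5 and the methyl group and the oxazole ring on C2.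

The step drawn here, read from left to right, is a 1,3-dipolar cycloaddition of a nitrile oxide to a carbonyl group.

Two matters are open from here: where the transition state stands on the path, and how far the bond changes have come there. As a convention, what follows is electronic energy at B3LYP-D3(BJ)/def2-SVP in the gas phase wherever nothing else is named, with each barrier counted from the complex of the two partners. For the bonds, by bond order is meant the Wiberg bond order in the IAO basis, by charge the IAO charge. Along the path the bonds change in one stage.

Where does the transition state lie? The transition state comes at 34% of the stretch of the path in which the bonds change. The bonds to read there are C5-O6 and O7-C2. At 34% of the stretch of the path in which the bonds change the electronic energy at B3LYP-D3(BJ)/def2-SVP in the gas phase is 14.5 kcal/mol above the complex of the two partners, with C5-O6 at 1.94 Å (bond order 0.31), O7-C2 at 2.26 Å (0.22).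

How high is the barrier? The calculation gives a barrier in electronic energy above the complex of the two partners at B3LYP-D3(BJ)/def2-SVP in the gas phase that comes to 14.5 kcal/mol. Beside it stands a barrier in electronic energy above the complex of the two partners at ωB97M-V/def2-TZVP//B3LYP-D3(BJ)/def2-SVP in the gas phase that comes to 15.8 kcal/mol.

How far have the bond changes come at the transition state? Judged by how far the bond changes have come at the transition state, 27% on average (under 40% early, over 60% late), the transition state is early; the per cent of the stretch says where it lies on the way, which is another measure.

Then C5-O6 and O7-C2 are the bonds to read once more. At 98% of the stretch of the path in which the bonds change the electronic energy at B3LYP-D3(BJ)/def2-SVP in the gas phase is 23.2 kcal/mol below the complex of the two partners, with C5-O6 at 1.37 Å (bond order 1.01), O7-C2 at 1.56 Å (0.83). The point at 98% of that stretch is not the path's end: its energy stands 4.8 kcal/mol above the minimum at the product end of the path. The step comes with a -28.0 kcal/mol reaction energy in electronic energy between the minima at the two ends of the path at B3LYP-D3(BJ)/def2-SVP in the gas phase. B3LYP-D3(BJ)/def2-SVP puts this step's reaction energy too high: on the same geometries ωB97M-V/def2-TZVP gives -38.8 kcal/mol.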